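Bonds to make and break in `C[N:4]=[C:5]=Nc1ccco1.C[C:1](=[O:7])[OH:3]>>C[NH:4]/[C:5](=N/c1ccco1)[O:7][C:1](C)=[O:3]`: N4-H3 forms, C5-O7 forms, O3-H3 breaks. That makes two new bonds and one lost, with H3 going from O3 to N4.

The step drawn here, read from left to right, is an addition of a carboxylic acid to a carbodiimide over a ring of six, giving the O-acylisourea.

Note to self on the carbodiimide, `C[N:4]=[C:5]=Nc1ccco1`: C5 stands in the middle of a nitrogen-carbon-nitrogen chain, double-bonded to N4 on one side and to the second nitrogen on the other. C5 itself carries no hydrogen and no carbon group, just those two nitrogens. N4 bears a methyl group. The second nitrogen has no label and bears a furan ring, joined through the ring carbon next to the ring oxygen. That ring has five atoms, four carbons and one oxygen, and none of them is labelled.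

The other molecule, `C[C:1](=[O:7])[OH:3]`, is acetic acid. C1 is its carboxyl carbon: it bears a methyl group, is double-bonded to O7 and single-bonded to O3, and O3 carries the acidic hydrogen H3.

Now the new connections in `C[NH:4]/[C:5](=N/c1ccco1)[O:7][C:1](C)=[O:3]`. N4 carries the methyl group, the former H3 and C5. O7 has become the link between C5 and C1. C5 has three neighbours: N4, O7 and the unlabelled nitrogen, and it stays double-bonded to that nitrogen with its furan ring. N4-C5 drops to a single bond. O7-C1 drops to a single bond. C1-O3 rises to a double bond. So the two oxygens of the acid trade roles: in the acid O7 is the carbonyl oxygen and O3 the one with the hydrogen, while in the product O3 is the carbonyl oxygen and O7 the bridge to C5. The methyl group on C1 stays where it is, as does the one on N4. Nothing leaves: every atom of the two molecules ends up in the one product.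

How far along the path do the three drawn bonds stand at the saddle point, and where does that put this step among its class?

At B3LYP-D3(BJ)/def2-SVP in the gas phase: electronic energies, counted from the complex of the two partners; a bond's progress is the share made of its change in Wiberg bond order between the path's two ends. 14.7 kcal/mol up to the saddle point, -11.6 kcal/mol from end to end of the path. The saddle point has N4-H3 at 1.25 Å (bond order 0.46), C5-O7 at 1.97 Å (bond order 0.31) and O3-H3 at 1.23 Å (bond order 0.40). There the three forming and breaking bonds have come 43% of their way on the mean; in its class, 47 steps computed alike, the median is 48% and eight of ten lie between 43% and 51%: this step lies at the lower edge of that span, within a point of its end. Halved at the median of their reaction energies, -5.9 kcal/mol, these steps show a median of 47% at the saddle points of the more downhill half and of 50% in the other half: in this class the bonds have come less far at the saddle points of the more downhill steps; this step is of the more downhill half. Over 167 classes computed alike the classes' saddle points lie at a median of 26% in the most downhill third of the classes, by their median reaction energies (-107.9 kcal/mol to -35.0 kcal/mol), of 39% in the middle third and of 51% in the third at the uphill end (-7.8 kcal/mol to +38.4 kcal/mol); this step's class, at -5.9 kcal/mol, stands in the last third; for related steps textbooks know this direction, the more downhill the earlier the saddle point, as the Hammond postulate. Within 5 points of the median of this step's class: there lie eight of ten or more of its steps, and so much a next step of the class has to allow for; less far the more downhill that next step is.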